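`C[C:4]([CH:6]=[CH2:1])=[CH2:2].C1CC1[CH:7]=[O:3]>>C[C:4]1=[CH:6][CH2:1][O:3][C@H:7](C2CC2)[CH2:2]1`

`FC(F)(F)[C:4]([CH:6]=[CH2:1])=[CH2:2].C1CC1[CH:7]=[O:3]>>FC(F)(F)[C:4]1=[CH:6][CH2:1][O:3][C@H:7](C2CC2)[CH2:2]1`

Each of the two reactions drawn here, read from left to right, is a hetero-Diels-Alder reaction of a diene with a heterodienophile.

The single change between the two structures is the group on C4: the methyl member carries a methyl group there, the trifluoromethyl member a trifluoromethyl group. The rest of the drawing is common to both. Each diene is a chain of four carbons, with C1 and C2 as its methylene ends and C6 and C4 as its inner carbons. The partner is the same aldehyde in both reactions, cyclopropanecarbaldehyde: C7 is the carbonyl carbon, O3 its oxygen, and the cyclopropyl ring hangs on C7.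

Two bonds form, C2-C7 and C1-O3, one at each end of the diene. As drawn, C7-O3 drops to a single bond, C2-C4 and C6-C1 each drop to a single bond, and C4-C6 rises to a double bond. C4 takes no new partner itself. It is an inner carbon of the diene, bonded directly to C2, the carbon that takes the new bond to C7. The group that is changed therefore sits next to an atom that gains a bond.

The products are six-membered rings with O3 as the one ring oxygen and a double bond between C4 and C6. The cyclopropyl ring stays on C7, now a stereocentre beside the oxygen, and the methyl or trifluoromethyl group stays on C4.

At 1.0 kcal/mol or less a gap counts as too close to call; both media are asked on one set of geometries, optimised in the gas phase; either member's barrier starts from the separated molecules; every barrier below is an electronic energy at B3LYP-D3(BJ)/def2-SVP. The members are compared by their exo transition states, and the endo ones are left out.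

In the gas phase one finds a barrier of 24.8 kcal/mol for the methyl member and of 23.6 kcal/mol for the trifluoromethyl member, a gap of 1.2 kcal/mol with the trifluoromethyl member as the lower.

The methyl member comes to a barrier of 25.2 kcal/mol in a conductor-like polarizable continuum model of acetonitrile, the trifluoromethyl member to one of 24.5 kcal/mol: 0.7 kcal/mol apart, and so too close to call.

With the change of medium the methyl member's barrier moves by +0.4 kcal/mol and the trifluoromethyl member's by +0.9 kcal/mol; the gap between the two, counted as the trifluoromethyl member's barrier less the methyl member's, changes from -1.2 kcal/mol to -0.7 kcal/mol, by 0.5 kcal/mol.

Across 501 counted pairs of 513 reactions in this class, barriers move by 0.9 kcal/mol in the median, gaps by 0.6 kcal/mol, each taken without its sign; in eight of ten pairs the gap moves by 1.3 kcal/mol at most; where the gap is called in the gas phase, in 350 pairs, the order holds in the conductor-like model of acetonitrile in 322, turns in none and is too close to call in 28; this pair is among those counted.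

For a further pair of this class, the gap in the conductor-like model of acetonitrile is estimated as the gap in the gas phase, plus or minus 1.3 kcal/mol in eight cases of ten; against a gap's 0.6 kcal/mol, a barrier's own median move is 0.9 kcal/mol: more, but not twice as much; how true the continuum model is lies outside these numbers.

This pair's own move of the gap, 0.5 kcal/mol, lies within the 1.3 kcal/mol of eight in ten; the trifluoromethyl member has the lower barrier in the gas phase; in the conductor-like model of acetonitrile the two are too close to call.

How often such an estimate holds was counted on some computed cases of the class; for further cases it may hold less often.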